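`C[C@@:8]1([CH:9]=O)[CH:4]=[CH:5][CH:2]=[C:7]1C1CCCC1>>C[C:8]1=[C:7](C2CCCC2)[CH:2]=[CH:5][C@H:4]1[CH:9]=O`

`C[C@:8]1([CH:9]=O)[CH:4]=[CH:5][CH:2]=[C:7]1c1ccc(C(F)(F)F)cc1>>C[C:8]1=[C:7](c2ccc(C(F)(F)F)cc2)[CH:2]=[CH:5][C@@H:4]1[CH:9]=O`

One class holds both reactions shown: taken from left to right as drawn, either one is a [1,5]-sigmatropic shift of an acyl group around a cyclopentadiene ring.

Same in both members: the left-hand side is a five-membered carbon ring with two double bonds in it. C8 is the saturated ring carbon there, and it bears a methyl group and a formyl group whose carbon is C9. The ring double bonds on this side are C4-C5 and C2-C7. On the right-hand side the formyl group stands on C4, which also keeps its hydrogen, and C8 bears the methyl group alone.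

Bonds, told once for both members: C9-C4 forms, and C9-C8 breaks. Around the ring, C8-C7 rises to a double bond and C5-C2 rises to a double bond, while C4-C5 drops to a single bond and C2-C7 drops to a single bond.

The one group that is changed sits on C7. In the cyclopentyl member it is a cyclopentyl ring, joined through one of its saturated carbons. In the 4-(trifluoromethyl)phenyl member it is a benzene ring, with the trifluoromethyl group at the ring position opposite the bond to C7. It stands on C7 on both sides of each reaction. C7 is an end of both C8-C7 and C2-C7, and it is the direct neighbour of C8, the atom that gives up C9. C4 is separated from C7 by C8 on one path around the ring, and by C2 and C5 on the other.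

The reaction energies compared are electronic ones, for the gas phase; reactants and products keep the structures optimised at B3LYP-D3(BJ)/def2-SVP, at whichever level their energy is computed; both reaction energies are defined alike: the difference between the reactant and the product, each at its lowest located minimum, with the left-hand side subtracted; lower means further towards the negative; at 1.0 kcal/mol or less apart, two reaction energies are too close to call.

The cyclopentyl member has a reaction energy of 0.1 kcal/mol at B3LYP-D3(BJ)/def2-SVP, the 4-(trifluoromethyl)phenyl member one of 1.2 kcal/mol, so that the cyclopentyl member lies 1.1 kcal/mol lower.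

Taken at ωB97M-V/def2-TZVP, the reaction energy is -0.1 kcal/mol in the cyclopentyl member's case and 0.3 kcal/mol in the 4-(trifluoromethyl)phenyl member's; the two differ by 0.4 kcal/mol: too close to call.

Subtracting the cyclopentyl member's reaction energy from the 4-(trifluoromethyl)phenyl member's gives the energy of a formal exchange: the 4-(trifluoromethyl)phenyl member's reaction forwards, the cyclopentyl member's backwards.

From B3LYP-D3(BJ)/def2-SVP to ωB97M-V/def2-TZVP, -0.2 kcal/mol is the shift of the cyclopentyl member's reaction energy and -0.9 kcal/mol that of the 4-(trifluoromethyl)phenyl member's; the difference was +1.1 kcal/mol and becomes +0.4 kcal/mol: a change of 0.7 kcal/mol.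

The count for this class covers 155 pairs built from 129 reactions: one reaction energy shifts by 0.6 kcal/mol and a pair's difference by 0.3 kcal/mol (median sizes); in eight pairs out of ten the difference changes by 0.7 kcal/mol at most; of 78 pairs with a lower member at B3LYP-D3(BJ)/def2-SVP, that member is still the lower at ωB97M-V/def2-TZVP in 60, the other one in none, and the call is too close in 18; that count includes this pair.

Given a further pair from this class, no correction is applied: the difference at B3LYP-D3(BJ)/def2-SVP is taken over at ωB97M-V/def2-TZVP, and eight times out of ten that misses by 0.7 kcal/mol or less; of the 78 ranked pairs the ranking survives in 60; single reaction energies are shifted at least twice as much, 0.6 kcal/mol against 0.3 kcal/mol in the median; the 0.7 kcal/mol reflects how the differences scatter, not how accurate either level is.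

For this pair the rule is off by 0.7 kcal/mol, a miss within the 0.7 kcal/mol that covers eight pairs in ten; the cyclopentyl member lies lower at B3LYP-D3(BJ)/def2-SVP, while at ωB97M-V/def2-TZVP no lower member can be named.

How often such an estimate holds was counted on some computed cases of the class; for further cases it may hold less often.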